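`C[N:5]1[C:1](=O)[CH2:8][C@H:6]1N`

Next to the reacting atoms of this step sit a carbonyl oxygen on C1, a methyl group on N5 and an amino group on C6, as the drawing shows: `C[N:5]1[C:1](=O)[CH2:8][C@H:6]1N>>N[CH:6]=[CH2:8].C[N:5]=[C:1]=O`. The class of this step gathers steps that start from one molecule, drawn from two public data sets and recomputed at one level, in each of which, as here, a carbon-carbon bond breaks, a carbon-nitrogen bond breaks, a carbon-carbon single bond becomes a double bond and a carbon-nitrogen single bond becomes a double bond. Membership goes by the changing bonds and by which of them share an atom, not by what else the molecule bears; the largest member has 9 non-hydrogen atoms.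

What is the starting molecule? It is a four-membered cyclic amide, and its ring runs from N5 to C1, on to C8 and C6, and back to N5. C1 is the carbonyl carbon of the amide, and N5 is its nitrogen. C8 is a methylene carbon that links C1 to C6. C6 bears the amino group and one hydrogen, and it is the one stereocentre of the drawing.

Which bonds change? Two opposite sides of the ring are cut: C8-C1 breaks and C6-N5 breaks. The two remaining ring bonds are the ones that change order: C6-C8 rises to a double bond, and N5-C1 rises to a double bond. One molecule becomes two.

What is new in the products? Vinylamine, `[CH2:8]=[CH:6]N`, has its double bond between C6 and C8, with the amino group on C6 and a terminal methylene at C8. Methyl isocyanate, `C[N:5]=[C:1]=O`, has its new double bond between N5 and C1, and C1 now bears two double bonds, one to N5 and one to oxygen.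

B3LYP-D3(BJ)/def2-SVP, gas phase, for energies, geometries and harmonic frequencies alike; in this class one molecule passes through the saddle point, and both barriers count from the minimum at the reactant end of the path. The zero-point energy is the vibrational energy left at absolute zero; the saddle point's share less the starting point's is added to the electronic barrier. This step's barrier: 35.2 kcal/mol in electronic energy, 33.3 kcal/mol with zero-point energy; the correction is -1.9 kcal/mol. Counted over 77 of the class's steps, the correction has a median of -3.1 kcal/mol; the middle four fifths reach from -3.9 kcal/mol to -1.9 kcal/mol; the step told here lies at the upper end of that range. Taking 3.1 kcal/mol off the electronic barrier of each of these steps gave the one with zero-point energy to within 1.2 kcal/mol in at least four cases in five: the margin to keep. Tried on this step: 35.2 kcal/mol with 3.1 kcal/mol taken off comes to 32.1 kcal/mol; the calculation gives 33.3 kcal/mol: 1.2 kcal/mol off, inside the margin.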